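In `C[O:1][C:5][CH2:8]C1CCC1>>C[O:1]/[CH:5]=[CH:8]\C1CCC1`, H8-C5 forms. In the same step, H8-C8 breaks. As drawn, from left to right, this step is a 1,2-shift of hydrogen in a singlet carbene. The reactant `C[O:1][C:5][CH2:8]C1CCC1` is a neutral molecule whose C5 carries two bonds and no hydrogen: one single bond to O1 and one single bond to C8. O1 bears a methyl group, so the carbene centre C5 has a methoxy substituent. C8 is a methylene carbon: it bears H8, a second hydrogen and a cyclobutyl group, whose four-membered carbocycle is attached through a ring carbon carrying one hydrogen. H8 is bonded to C8 on the left of the arrow and to C5 on the right. These two carbons are directly bonded, and no third atom lies between them. The methyl group on O1 and the cyclobutyl group stand outside the list of changing bonds: no bond of the ring forms or breaks, and the methyl carbon keeps its three hydrogens. O1 has two single bonds in both drawn structures, one to the methyl carbon and one to C5, and no atom carries a formal charge on either side. In the product `C[O:1]/[CH:5]=[CH:8]\C1CCC1`, an enol ether, C8-C5 rises to a double bond; C5 now bears the former H8, O1 and C8, and C8 bears its remaining hydrogen and the cyclobutyl group, with O1 and the cyclobutyl group drawn on the same side of the double bond. Both barriers count from the reactant at its lowest located minimum, at B3LYP-D3(BJ)/def2-SVP in the gas phase, with geometries and harmonic frequencies of that level; in this class one molecule passes through the saddle point. The energy that vibrations keep at absolute zero, the zero-point energy, differs between starting point and saddle point: that difference is added. A correction of -2.3 kcal/mol leads from 20.9 kcal/mol in electronic energy to 18.6 kcal/mol with zero-point energy. Four in five of 117 counted reactions of the class show a correction from -2.6 kcal/mol to -1.6 kcal/mol, median -2.0 kcal/mol. A margin of 0.6 kcal/mol around the electronic barrier less 2.0 kcal/mol took in at least four in five of these reactions: keep it for a further reaction. For this reaction the median correction gives 18.9 kcal/mol, the computed barrier 18.6 kcal/mol: a gap of 0.3 kcal/mol, inside the margin.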